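Start with the reactant as drawn, `[CH2:9]=[CH:6][O:2][CH2:4][C:8](=[CH2:5])c1ccc(C(=O)OC)cc1`. C8 carries three groups: the methylene end C5, joined to it by a double bond; the methylene C4, which is bound to the ether oxygen O2; and a benzene ring with a methyl ester group at the position opposite C8. On the far side of O2 stands a vinyl group, made of C6 and its terminal carbon C9. Read along the chain, the atoms run C5, C8, C4, O2, C6, C9, with a double bond at each end. The ring and the ester group stand outside that chain.

Which bonds must change on the way to the product, `[CH2:4]=[C:8]([CH2:5][CH2:9][CH:6]=[O:2])c1ccc(C(=O)OC)cc1`? There, C6 bears O2 as an aldehyde group, C8 carries C4 by a double bond, and C5 and C9 link C8 to C6. So the C9-C5 bond forms and O2-C4 breaks. C6-O2 rises to a double bond, and so does C4-C8. C9-C6 drops to a single bond, and so does C8-C5.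

Where do the atoms stand on the climb? The pairs to watch are the two ends of the chain, C9 and C5, and O2 and C4 in its middle. Unless something else is named, an energy here is an electronic energy at B3LYP-D3(BJ)/def2-SVP in the gas phase, and a barrier is counted from the minimum at the reactant end of the path. The bond orders are of Wiberg's kind, in the IAO basis and the charges are IAO charges. 26% into the stretch of the path in which the bonds change, the electronic energy at B3LYP-D3(BJ)/def2-SVP in the gas phase stands at 25.4 kcal/mol above the minimum at the reactant end of the path; C9-C5 is 2.52 Å long (bond order 0.14), O2-C4 is 1.74 Å long (0.66).

How high is the top of the path? The calculation finds a barrier in electronic energy above the minimum at the reactant end of the path at B3LYP-D3(BJ)/def2-SVP in the gas phase that comes to 29.4 kcal/mol. Beside it stands a barrier in electronic energy above the minimum at the reactant end of the path at ωB97M-V/def2-TZVP//B3LYP-D3(BJ)/def2-SVP in the gas phase that comes to 34.8 kcal/mol.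

Where on the path does the transition state lie? In the calculation, the transition state lies at 43% of the stretch of the path in which the bonds change, and judged by how far the bond changes have come, the transition state is central. The reacting atoms there form a ring of six atoms, in the shape of a boat.

Do the bond changes come together or one after the other? Along the path the bonds change in one stage. At the transition state, C9-C5 is less advanced than O2-C4. For the two bonds in turn, O2-C4 reaches half of its change at 39% of the stretch of the path in which the bonds change, and C9-C5 reaches half of its change at 55% of that stretch.

What do the atoms look like at the product end of the path? The same two pairs are the ones to look at, now with the aldehyde group and the new methylene end in view. 99% into the stretch of the path in which the bonds change, the electronic energy at B3LYP-D3(BJ)/def2-SVP in the gas phase stands at 0.2 kcal/mol below the minimum at the reactant end of the path; C9-C5 is 1.66 Å long (bond order 0.92), O2-C4 is 2.42 Å long (0.03).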